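`C[C:9](C)=[CH2:3].N[CH:2]=[O:8]`

Both reactions bring together the same alkene, `[CH2:3]=[C:9](C)C`, and the carbon-oxygen double bond of an amide. In the alkene, C9 carries two methyl groups and C3 is a methylene end. In the amide, C2 carries the amino group and is doubly bonded to O8. The labelled reaction of the hydrogen member is `C[C:9](C)=[CH2:3].N[CH:2]=[O:8]>>C[C:9]1(C)[C@@H:2](N)[O:8][CH2:3]1`.

What has to happen between reactants and product? C9-C2 forms and C3-O8 forms, while C9-C3 drops to a single bond and C2-O8 drops to a single bond. The product `CC1(C)CO[C@@H]1N` holds a ring of four atoms.

What is changed? The remaining group on C2 is a hydrogen in one member and a methyl group in the other, whose amide is `CC(N)=O` and whose product is `CC1(C)COC1(C)N`. The varied group sits directly on an atom that gains a bond.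

What would one expect from that? The forecaster reasoned that the barrier would depend on how readily C2 accepts the alkene and on how much room there is around the new carbon-carbon bond. It thought the methyl group would push electron density into the carbonyl group and would make C2 a weaker partner for the alkene. The forecaster argued that the methyl group would also place two fully substituted carbons against each other. Both effects should point the same way, and the forecaster expected the hydrogen member to have the lower barrier.

On the convention for what comes next: energies are given in electronic energy at B3LYP-D3/TZVP in the gas phase, unless something else is named, and a barrier is counted from the separate reactants, each as the data set optimised it on its own. The energies are the RGD1 data set's own, at B3LYP-D3/TZVP; the set assigned each saddle point to its reaction with a trained classifier and reports no path followed from any of them at a DFT level; bond orders and charges are ours, at B3LYP-D3(BJ)/def2-SVP on the data set's geometries.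

Which member has the lower barrier? The blind forecast that the hydrogen member would have the lower barrier holds: the barrier in electronic energy at B3LYP-D3/TZVP in the gas phase (above the separate reactants, each as the data set optimised it on its own) for the methyl member, 65.7 kcal/mol, is higher than that for the hydrogen member, 62.3 kcal/mol.

How wide is the gap? In the calculation, the barrier in electronic energy at B3LYP-D3/TZVP in the gas phase (above the separate reactants, each as the data set optimised it on its own) of the methyl member lies 3.4 kcal/mol above that of the hydrogen member. As to its size, the blind forecast of 4.0 kcal/mol for the gap by which the hydrogen member would lie below the other, both barriers taken in electronic energy at B3LYP-D3/TZVP in the gas phase (above the separate reactants, each as the data set optimised it on its own), came out 0.6 kcal/mol too large, which counts as a hit.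

How far have the bonds come at each saddle point? A word on the measure: bond orders are Wiberg bond orders in the IAO basis, at B3LYP-D3(BJ)/def2-SVP on the data set's geometries. The methyl group stands on C2, and the bond to ask about next is the one between C2 and C9: the share of its change in bond order that C9-C2 has made at the transition state of the hydrogen member, 43%, is larger than the share of its change in bond order that C2-C9 has made at the transition state of the methyl member, 37%.

And the bond at the other corner of the ring, away from the varied group? There, the share of its change in bond order that C3-O8 has made at the transition state of the hydrogen member, 44%, and the share of its change in bond order that O8-C3 has made at the transition state of the methyl member, 44%, are about the same.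

Within the hydrogen member, C3-O8 and C9-C2 are about equally far along at the transition state of the hydrogen member.

How evenly do the bonds change? The computed bond orders say that the synchronicity at the transition state of the methyl member, 0.91, is smaller than that at the transition state of the hydrogen member, 0.98.

Where does the saddle point stand as a whole? The mean share of their change in bond order that the two forming bonds have made at the transition state of the hydrogen member, 43%, and that at the transition state of the methyl member, 41%, are about the same, and the transition state is central in both members.

What of the energy of the step itself? The reaction energy in electronic energy at B3LYP-D3/TZVP in the gas phase (between the molecules of the two sides, each as the data set optimised it on its own) for the hydrogen member, 13.6 kcal/mol, is lower than that for the methyl member, 16.4 kcal/mol.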